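Look with me at `CC(N)[C:9](=[O:3])[CH:7](O)[OH:4]` and read off what sits where. C9 is a carbonyl carbon, doubly bonded to O3. On one side it carries the carbon that bears the amino group and a methyl group. On the other side it is joined to C7, and C7 holds a hydrogen and two hydroxyl groups, one of which is O4 with its hydrogen. Now look at the product, `CC(N)[C:9]1([OH:4])[O:3][CH:7]1O`. What has become of O4? It sits on C9, still as a hydroxyl group. And O3? It bridges C9 and C7, so the product as drawn holds a ring of three atoms, made of two carbons and an oxygen.

Which bonds have to change for that? C9-O4 forms and C7-O3 forms, while C7-O4 breaks, and C9-O3 drops to a single bond. The hydroxyl group moves from one carbon to its neighbour while the carbonyl oxygen reaches across the other way. At the saddle point the reacting atoms C9, O3, C7 and O4 form a ring of four atoms.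

Where do the geometries come from? The saddle point and the minima on both sides were optimised at B3LYP-D3(BJ)/def2-SVP, and each further level is a single point on those structures. That leaves you with two questions. What does the choice of level do to the barrier of this step? And how high is the barrier at each level?

Before any energy you need the convention: what follows is electronic energy at B3LYP-D3(BJ)/def2-SVP in the gas phase wherever nothing else is named, with each barrier counted from the minimum at the reactant end of the path.

Take the shifts before the barriers themselves, beginning with the level that shares its basis set with the geometry. Set against B3LYP-D3(BJ)/def2-SVP, B3LYP/def2-SVP//B3LYP-D3(BJ)/def2-SVP moves the barrier, counted from the minimum at the reactant end of the path, by 0.2 kcal/mol, which counts as about the same, both in electronic energy in the gas phase. Next comes a level with another basis set. Set against B3LYP-D3(BJ)/def2-SVP, M06-2X/def2-TZVP//B3LYP-D3(BJ)/def2-SVP raises the barrier, counted from the minimum at the reactant end of the path, by 4.2 kcal/mol, both in electronic energy in the gas phase. And the remaining level? Set against B3LYP-D3(BJ)/def2-SVP, ωB97M-V/def2-TZVP//B3LYP-D3(BJ)/def2-SVP moves the barrier, counted from the minimum at the reactant end of the path, by 0.5 kcal/mol, which counts as about the same, both in electronic energy in the gas phase.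

Now the heights, in the same order of levels. For this migration of the hydroxyl group, the barrier in electronic energy above the minimum at the reactant end of the path in the gas phase, always with the saddle point and the minima on both sides as optimised at B3LYP-D3(BJ)/def2-SVP, comes to 63.0 kcal/mol at B3LYP-D3(BJ)/def2-SVP, 62.8 kcal/mol at B3LYP/def2-SVP, 67.1 kcal/mol at M06-2X/def2-TZVP and 63.5 kcal/mol at ωB97M-V/def2-TZVP.

What about the two ends of the path? For the geometry's own level the calculation finds a reaction energy in electronic energy between the minima at the two ends of the path at B3LYP-D3(BJ)/def2-SVP in the gas phase that comes to 15.6 kcal/mol. The single points on the two minima give a reaction energy in electronic energy between the minima at the two ends of the path at B3LYP/def2-SVP//B3LYP-D3(BJ)/def2-SVP in the gas phase that comes to 14.9 kcal/mol. Then you have a reaction energy in electronic energy between the minima at the two ends of the path at M06-2X/def2-TZVP//B3LYP-D3(BJ)/def2-SVP in the gas phase that comes to 12.2 kcal/mol. The series closes with a reaction energy in electronic energy between the minima at the two ends of the path at ωB97M-V/def2-TZVP//B3LYP-D3(BJ)/def2-SVP in the gas phase that comes to 13.7 kcal/mol.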